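`Cl[C:2]#[N+:7][O-:3].COC(=O)[C:8]#[C:1]C(C)(C)C`

Look at the ring of five atoms at the saddle point, where the bonds change: C2, N7, O3, C1 and C8. They come from this reaction: `Cl[C:2]#[N+:7][O-:3].COC(=O)[C:8]#[C:1]C(C)(C)C>>COC(=O)[c:8]1[c:2](Cl)[n:7][o:3][c:1]1C(C)(C)C`. As drawn, from left to right, this step is a 1,3-dipolar cycloaddition of a nitrile oxide to an alkyne.

What is each molecule? On the left you have the nitrile oxide, and its reacting part is a row of three atoms: C2, N7 and O3. C2 carries a chlorine atom and has a triple bond to N7. N7 bears the formal plus charge. O3, singly bonded to N7, bears the formal minus charge. Its partner is the alkyne, with the triple bond between C8 and C1, and you can see at once that the two ends differ. C8 carries a methyl ester group, attached through the carbonyl carbon. C1 carries a tert-butyl group, attached through its quaternary carbon. Neither alkyne carbon bears a hydrogen.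

Which atoms end up joined? Follow the labels across the arrow. The carbon end of the nitrile oxide, C2, is joined to the alkyne carbon with the ester group, so C2-C8 forms. The oxygen end is joined to the alkyne carbon with the tert-butyl group, so O3-C1 forms. That makes two new bonds, one at each end of the row. And the two triple bonds? Take the product in a form with localised bonds: C2-N7 drops to a double bond, and C8-C1 drops to a double bond.

What is new in the product? It has a neutral five-membered ring with nitrogen and oxygen side by side, and its three carbons carry the chlorine atom, the ester group and the tert-butyl group.

Both barriers count from the separated molecules, at B3LYP-D3(BJ)/def2-SVP, with geometries and harmonic frequencies of that level, as ideal gases at 298.15 K and 1 atm each; in this class two molecules meet at the saddle point. From electronic to Gibbs free energy a barrier adds three changes: zero-point energy, thermal enthalpy, and entropy times minus the temperature. In electronic energy 3.5 kcal/mol, in free energy 18.7 kcal/mol: this reaction's correction comes to +15.2 kcal/mol. Two molecules become one unit at the saddle point, so free motion turns into vibration: the entropy term alone comes to +15.4 kcal/mol. Four in five of 118 counted reactions of the class show a correction from +11.8 kcal/mol to +15.2 kcal/mol, median +13.4 kcal/mol; here it lies at the upper end of that range. A margin of 1.8 kcal/mol around the electronic barrier plus 13.4 kcal/mol took in at least four in five of these reactions: keep it for a further reaction. Here: 3.5 kcal/mol plus 13.4 kcal/mol makes 16.9 kcal/mol, against 18.7 kcal/mol computed: 1.8 kcal/mol apart, inside the margin.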